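`Fc1c(F)c(F)c([S@:5]([S:6][CH3:7])=[O:8])c(F)c1F`

S5, the sulfinyl sulfur of `[CH3:7][S:6][S@:5](=[O:8])c1c(F)c(F)c(F)c(F)c1F`, carries a pentafluorophenyl ring and the oxygen O8, and its neighbour S6 bears the methyl carbon C7. H7 is one of the three methyl hydrogens. The step as drawn is `Fc1c(F)c(F)c([S@:5]([S:6][CH3:7])=[O:8])c(F)c1F>>[CH2:7]=[S:6].Fc1c(F)c(F)c([S:5][OH:8])c(F)c1F`.

As drawn, from left to right, this step is a syn elimination of a thiosulfinate over five centres, giving a thiocarbonyl compound and a sulfenic acid.

In the drawing, H7-O8 forms, while H7-C7 and S6-S5 break. C7-S6 rises to a double bond and S5-O8 drops to a single bond. The five atoms H7, C7, S6, S5 and O8 form the ring of the transition state.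

From these structures, the forecaster reasoned that S6-S5 would be weak and easy to stretch. The barrier was expected to lie below that of a sulfoxide breaking a carbon-sulfur bond. The forecaster reasoned that the methyl carbon would give the new double bond no extra stabilisation. The forecaster argued that the pentafluorophenyl group should lower the basicity of O8 and hinder the abstraction of H7. That same group should also stabilise S5 during the scission. For the overall energy, the forecaster reasoned that the new oxygen-hydrogen bond and a weak carbon-sulfur pi bond would not repay the bonds lost. The thiocarbonyl product was expected to be poorly stabilised. The forecaster expected the products to lie above the reactant.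

For the energies, the level is ωB97M-V/def2-TZVP//B3LYP-D3(BJ)/def2-SVP in the gas phase and the energies are given in electronic energy, unless something else is named; a barrier is counted from the reactant at its lowest located minimum. The calculation finds a 26.4 kcal/mol barrier in electronic energy above the reactant at its lowest located minimum at ωB97M-V/def2-TZVP//B3LYP-D3(BJ)/def2-SVP in the gas phase. The blind forecast of 28.0 kcal/mol for the barrier in electronic energy above the reactant at its lowest located minimum at ωB97M-V/def2-TZVP//B3LYP-D3(BJ)/def2-SVP in the gas phase came out 1.6 kcal/mol too high, which counts as a hit.

Now the same geometries at other levels. Keeping the structures of the saddle point and of the minima on both sides as B3LYP-D3(BJ)/def2-SVP gave them, the barrier in electronic energy above the reactant at its lowest located minimum in the gas phase is 16.0 kcal/mol at B3LYP-D3(BJ)/def2-SVP, 18.8 kcal/mol at M06-2X/6-311+G(d,p), 19.1 kcal/mol at ωB97X-D/def2-SVP and 26.4 kcal/mol at ωB97M-V/def2-TZVP. Set against B3LYP-D3(BJ)/def2-SVP, M06-2X/6-311+G(d,p)//B3LYP-D3(BJ)/def2-SVP raises the barrier, counted from the reactant at its lowest located minimum, by 2.8 kcal/mol, both in electronic energy in the gas phase. Set against B3LYP-D3(BJ)/def2-SVP, ωB97X-D/def2-SVP//B3LYP-D3(BJ)/def2-SVP raises the barrier, counted from the reactant at its lowest located minimum, by 3.1 kcal/mol, both in electronic energy in the gas phase.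

The surroundings of the molecule come last. Going from the gas phase to a conductor-like polarizable continuum model of acetonitrile at B3LYP-D3(BJ)/def2-SVP, in electronic energy, raises the barrier, counted from the reactant at its lowest located minimum, by 1.1 kcal/mol. Then going from the gas phase to the SMD (solvation model based on density) continuum model of acetonitrile at B3LYP-D3(BJ)/def2-SVP, in electronic energy, moves the barrier, counted from the reactant at its lowest located minimum, by 0.7 kcal/mol, which counts as about the same. Going from the gas phase to a conductor-like polarizable continuum model of toluene at B3LYP-D3(BJ)/def2-SVP, in electronic energy, moves the barrier, counted from the reactant at its lowest located minimum, by 0.6 kcal/mol, which counts as about the same. Then going from the gas phase to the SMD (solvation model based on density) continuum model of toluene at B3LYP-D3(BJ)/def2-SVP, in electronic energy, moves the barrier, counted from the reactant at its lowest located minimum, by 0.3 kcal/mol, which counts as about the same.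

The step ends on a 16.9 kcal/mol reaction energy in electronic energy between the minima at the two ends of the path at ωB97M-V/def2-TZVP//B3LYP-D3(BJ)/def2-SVP in the gas phase. Its counterpart is an 8.9 kcal/mol reaction energy in electronic energy between the minima at the two ends of the path at B3LYP-D3(BJ)/def2-SVP in the gas phase. The separated products show a 19.2 kcal/mol reaction energy in electronic energy between the separate, relaxed molecules of the two sides at ωB97M-V/def2-TZVP//B3LYP-D3(BJ)/def2-SVP in the gas phase. The blind forecast of 17.0 kcal/mol for the reaction energy in electronic energy between the separate, relaxed molecules of the two sides at ωB97M-V/def2-TZVP//B3LYP-D3(BJ)/def2-SVP in the gas phase came out 2.2 kcal/mol too low.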